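In `C[B:9](C)[O:1][C:4](C(F)(F)F)=[CH2:6].[CH2:2]=[O:7]>>C[B:9](C)[O:7][CH2:2][CH2:6][C:4](C(F)(F)F)=[O:1]`, a trifluoromethyl group sits on C4, two methyl groups sit on B9, and C2 and C6 are methylene ends.

The step drawn here, read from left to right, is an aldol addition of a boron enolate to an aldehyde over a ring of six in which boron passes from the enolate's oxygen to the aldehyde's.

What is each molecule? On the left, `[CH2:6]=[C:4]([O:1][B:9](C)C)C(F)(F)F` is the enolate: B9 is bonded to O1, O1 is bonded to C4, and C4 carries a double bond to C6. Beside it stands `[CH2:2]=[O:7]`, formaldehyde, the aldehyde of this step, with its double bond between C2 and O7. On the right stands one molecule, `C[B:9](C)[O:7][CH2:2][CH2:6][C:4](=[O:1])C(F)(F)F`, a ketone whose chain links C4, C6, C2 and O7 and ends at B9.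

Which bonds are new on the product side, and which are gone? C6-C2 forms and joins the two methylene ends. B9-O7 forms and puts boron on the aldehyde's oxygen. O1-B9 breaks.

Which drawn double bonds change? C6-C4 drops to a single bond, and O7-C2 drops to a single bond. C4-O1 rises to a double bond.

What does each oxygen become? O1, the enolate's oxygen, ends as the carbonyl oxygen of the ketone, with C4 as its carbonyl carbon. O7 ends between C2 and B9.

Each reaction energy is the difference between the separate, relaxed molecules of the two sides: what the product side has, less what the reactant side has; geometries, harmonic frequencies and energies are all computed at B3LYP-D3(BJ)/def2-SVP in the gas phase; in this class two molecules become one; for the free energies every species is an ideal gas at 1 atm and 298.15 K; the entropy term is minus the temperature times the change of entropy, product side less reactant side, a plus sign for entropy lost.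

This step has an electronic reaction energy of -31.8 kcal/mol; in free energy it stands at -16.8 kcal/mol: a correction of +15.0 kcal/mol.

The entropy term, taken alone, is +11.4 kcal/mol: joining two molecules into one turns translation and rotation into vibration; zero-point energy and thermal enthalpy account for the other +3.6 kcal/mol of the correction.

Taking every class together, over 30,148 computed steps in which two molecules become one, none larger than 28 non-hydrogen atoms, the median correction is +18.1 kcal/mol, four in five from +16.0 kcal/mol to +19.8 kcal/mol; without a class to go by, the rule by the count of molecules gives the estimate: the electronic reaction energy plus 18.1 kcal/mol, with a margin of 2.1 kcal/mol. That margin comes from the classes counted, most of them cycloadditions, and does not hold for every class: many steps that join two molecules add only about 15 kcal/mol.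

For the 70 steps counted in this class alone the correction has a median of +16.3 kcal/mol and spans +15.0 kcal/mol to +16.9 kcal/mol in four cases of five; this step lies at the lower end of that range.

Knowing the class sharpens the estimate: add 16.3 kcal/mol to the electronic reaction energy of a further step to reach the one in free energy, margin 1.3 kcal/mol, which is that range's greatest distance from the median and holds at least four in five of the counted corrections; the two margins come from how far the corrections scatter; the error of the level itself is in neither.

The rule by the count of molecules, worked on this step, gives -13.7 kcal/mol where the calculation has -16.8 kcal/mol: 3.1 kcal/mol apart, outside that rule's margin of 2.1 kcal/mol.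

The class's rule, worked likewise: -31.8 kcal/mol plus 16.3 kcal/mol gives -15.5 kcal/mol, and that lies 1.3 kcal/mol from the computed -16.8 kcal/mol, inside the class's margin of 1.3 kcal/mol; here the class's rule comes nearer.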